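In the step `CC/[CH:9]=[N+:7](/C)[O-:4].N#C[C:1]#[C:6]C#N>>CC[C@@H:9]1[N:7](C)[O:4][C:6](C#N)=[C:1]1C#N`, which bonds between the labelled atoms change, what does each molecule bring to them, and what is the barrier of this step?

As drawn, from left to right, this step is a 1,3-dipolar cycloaddition of a nitrone to an alkyne.

C9-C1 and O4-C6 are the two bonds to be made, and no bond breaks. C9-N7 drops to a single bond, and C1-C6 drops to a double bond. N7-O4 is drawn as a single bond on both sides of the arrow.

The nitrone `CC/[CH:9]=[N+:7](/C)[O-:4]` brings three reacting atoms in an open chain, with N7 between C9 and O4. C9 carries one hydrogen and an ethyl group and is joined to N7 by a double bond. N7 carries a methyl group and the formal positive charge. O4 is bonded to N7 alone and carries the formal negative charge. The alkyne `N#C[C:1]#[C:6]C#N` brings two reacting atoms, C1 and C6, joined by a triple bond. Each of them carries one cyano group and nothing else. The molecule is drawn with the same group at both ends, so C1 and C6 differ by their labels alone. C9 of the nitrone is the end that bonds to C1, and O4 is the end that bonds to C6.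

The product `CC[C@@H:9]1[N:7](C)[O:4][C:6](C#N)=[C:1]1C#N` has a new five-membered ring, running through C9, N7, O4, C6 and C1. C9 now bears its hydrogen and ethyl group beside N7 and C1, and it is a stereocentre. N7 and O4 carry no formal charge, and the double bond C1-C6 lies in the ring, with a cyano group on each of its carbons.

The geometries come from B3LYP-D3(BJ)/def2-SVP; the barriers, electronic energies in the gas phase, count from the complex of the two partners. From the separated molecules this step's barrier at B3LYP-D3(BJ)/def2-SVP reads 1.1 kcal/mol; they first bind to a complex 8.9 kcal/mol below them, and from that complex the barriers here are counted. The depth of the complex is no sharp number here: in a double-zeta basis close partners borrow each other's basis functions, and that lowers both the complex and the transition state by a few kcal/mol against the separated molecules. The barrier of this step: 10.0 kcal/mol at B3LYP-D3(BJ)/def2-SVP; 11.3 kcal/mol at B3LYP-D3(BJ)/def2-TZVP; the move, +1.3 kcal/mol. The class's own record, 230 steps computed alike: a median move of +2.1 kcal/mol, eight of ten from +1.3 kcal/mol to +2.6 kcal/mol: this step lies at the lower edge of that span. In eight of ten or more of these steps the class's median, added to the barrier at B3LYP-D3(BJ)/def2-SVP, gave the barrier at B3LYP-D3(BJ)/def2-TZVP to within 0.8 kcal/mol: on a next step of the class computed alike allow for that much. For this step the sum is 12.1 kcal/mol and the barrier at B3LYP-D3(BJ)/def2-TZVP 11.3 kcal/mol: 0.8 kcal/mol apart, within the allowance; taken as it is, the barrier at B3LYP-D3(BJ)/def2-SVP misses that at B3LYP-D3(BJ)/def2-TZVP by 1.3 kcal/mol; this step is itself among the 230 steps counted.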